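The forecaster thought at once of a cycloaddition in which a three-nitrogen unit adds across a carbon-carbon double bond. The drawn structures allow that reading. One reactant, `[N-:1]=[N+:5]=[N:8]c1ccc(Cl)cc1`, carries a chain of three nitrogen atoms on a benzene ring that also bears a chlorine atom opposite the chain. The other, `[CH2:4]=[CH:2]C(N)=O`, is a terminal alkene with a primary amide group on one of its two alkene carbons. To fix the names, partner A is `[N-:1]=[N+:5]=[N:8]c1ccc(Cl)cc1`, which bears N1, N5 and N8, and partner B is `[CH2:4]=[CH:2]C(N)=O`, which bears C2 and C4. In the chain, N8 is the nitrogen attached to the aryl ring, N5 is the central atom with the formal positive charge, and N1 is the terminal atom with the formal negative charge. In the alkene, C2 bears the amide group and C4 is the unsubstituted methylene end. In the product `NC(=O)[C@H:2]1[CH2:4][N:1]=[N:5][N:8]1c1ccc(Cl)cc1` two bonds are new: N8-C2 forms and N1-C4 forms. These close a ring of five atoms that contains all three nitrogens and both former alkene carbons. C2-C4 and N8-N5 drop to single bonds in that ring.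

The forecaster reasoned that both new bonds would be made in a single transition state. It thought that the barrier would reflect the cost of bending the nitrogen chain and of pyramidalising the alkene carbons, and that the orbital interaction between the two molecules would offset part of that cost. The amide group was expected to pull electron density out of the alkene and so to bring down its empty pi orbital. The forecaster concluded that the main interaction should be donation from a filled orbital of the nitrogen chain into that empty orbital. It mistakenly pictured the filled orbital as weighted toward the terminal nitrogen, when in such a chain the larger weight lies on the aryl-bearing nitrogen, and it pictured the empty one as weighted toward the methylene carbon. From this the forecaster inferred that the bond between the terminal nitrogen and the methylene carbon should be the shorter of the two at the transition state, and that the bond from the aryl-bearing nitrogen to the amide-bearing carbon should be clearly longer. The chlorine atom was expected to matter only slightly. The forecaster judged the nitrogen partner a moderately reactive one and the alkene a mildly activated one, and it expected a barrier of corresponding height. Both forming bonds were expected to remain long compared with the ring bonds of the product, so the forecaster expected an early transition state.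

Geometry comes before energy. At the optimised saddle point the reacting atoms form a ring of five atoms, with the amide carbonyl group s-trans to the reacting double bond beside it, and along the path the bonds change in one stage. For the contact at the amide-bearing carbon the optimised structure has an N8-C2 distance of 2.15 Å at the transition state. The forecast of 2.40 Å for N8-C2 is 0.25 Å longer than the calculated value. At the methylene end the same structure has an N1-C4 distance of 2.08 Å. On this second contact, the forecast of 2.15 Å for N1-C4 is 0.07 Å longer than the calculated value and counts as a hit. For reference, the finished ring shows an N8-C2 distance of 1.46 Å at the product end of the path and an N1-C4 distance of 1.48 Å.

The height of the saddle point needs a convention: the level is ωB97M-V/def2-TZVP//B3LYP-D3(BJ)/def2-SVP in the gas phase and the energies are given in electronic energy, unless something else is named; a barrier is counted from the separated molecules. The approach of the two molecules costs a 17.8 kcal/mol barrier in electronic energy above the separated molecules at ωB97M-V/def2-TZVP//B3LYP-D3(BJ)/def2-SVP in the gas phase. The blind forecast of 18.5 kcal/mol for the barrier in electronic energy above the separated molecules at ωB97M-V/def2-TZVP//B3LYP-D3(BJ)/def2-SVP in the gas phase lies 0.7 kcal/mol over the calculated value and counts as a hit. Closing the ring comes with a reaction energy of -31.3 kcal/mol in electronic energy between the separate, relaxed molecules of the two sides at ωB97M-V/def2-TZVP//B3LYP-D3(BJ)/def2-SVP in the gas phase.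

What remains is the place of the saddle point between the two ends of the path, which is read from bond orders; charges are IAO charges and bond orders are Wiberg bond orders in the IAO basis, at B3LYP-D3(BJ)/def2-SVP. The two new contacts carry a bond order of 0.31 for N8-C2 at the transition state and a bond order of 0.41 for N1-C4. The alkene bond stands at a bond order of 1.51 for C2-C4, and within the nitrogen chain the analysis gives a bond order of 1.42 for N8-N5 and a bond order of 2.05 for N1-N5. Expressed as progress, on average the two forming bonds stand at 36% of their change in bond order. As to the position, the blind forecast that the transition state would be early holds: this is an early transition state.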